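`C1CC[C:8]([C:2](C2OCCO2)=[O:3])=[C:5]([CH3:6])C1`

A dioxolane ring sits on the carbonyl carbon C2, and C2, with its oxygen O3, sits on the ring carbon C8. Across the ring double bond from C8 stands C5, which carries the methyl carbon C6 and, on it, the hydrogen H6. The carbon ring has six members and the dioxolane five. The reaction as drawn is `C1CC[C:8]([C:2](C2OCCO2)=[O:3])=[C:5]([CH3:6])C1>>C1CC/[C:8](=[C:2](\C2OCCO2)[OH:3])[C:5](=[CH2:6])C1`. As drawn, from left to right, this step is a [1,5] sigmatropic shift of hydrogen from a methyl group, cis to the carbonyl group, to the oxygen of an enone or enal, giving a dienol.

On the right of the arrow, the ketone has become a dienol, with a hydroxyl group on C2 and an exocyclic methylene at C5. H6 moves from C6 to O3, so H6-O3 forms and H6-C6 breaks. As drawn, C6-C5 rises to a double bond and C8-C2 rises to a double bond. C5-C8 drops to a single bond, and C2-O3 drops to a single bond.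

The forecaster reasoned that the dienol would lie above the conjugated ketone, so the transition state should be late. The forecaster judged that the bent passage of H6 between two heavy atoms would set the height of the barrier. The forecaster expected H6-C6 to change ahead of H6-O3. The forecaster pictured a single concerted event with no intermediate, so the path should run in one stage.

Energies are given in electronic energy at B3LYP-D3(BJ)/def2-SVP in the gas phase and a barrier is counted from the minimum at the reactant end of the path, unless something else is named. The charges are IAO charges and the bond orders are of Wiberg's kind, in the IAO basis. Take H6 and its two neighbours, O3 and C6: at 7% of the stretch of the path in which the bonds change, the electronic energy at B3LYP-D3(BJ)/def2-SVP in the gas phase is 13.9 kcal/mol above the minimum at the reactant end of the path, with H6-O3 at 1.79 Å (bond order 0.05), H6-C6 at 1.10 Å (0.87).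

How high is the barrier? The calculation gives a 33.1 kcal/mol barrier above the minimum at the reactant end of the path, in electronic energy at ωB97M-V/def2-TZVP//B3LYP-D3(BJ)/def2-SVP in the gas phase. Beside it stands a 29.5 kcal/mol barrier above the minimum at the reactant end of the path, in electronic energy at B3LYP-D3(BJ)/def2-SVP in the gas phase. The blind forecast of 60.0 kcal/mol for the barrier in electronic energy above the minimum at the reactant end of the path at B3LYP-D3(BJ)/def2-SVP in the gas phase came out 30.5 kcal/mol too high.

Where does the transition state lie? The transition state lies at 43% of the stretch of the path in which the bonds change. As for the character of this saddle point, the blind forecast that the transition state would be late does not hold: the two forming and breaking bonds have made 53% of their change in bond order at the transition state, on average: by that measure (under 40% early, over 60% late) it is central; where it lies on the way, in per cent of the stretch, is another measure.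

Do H6-C6 and H6-O3 change together or one after the other? H6-C6 and H6-O3 are about equally far along at the transition state. On the sequence, the blind forecast that H6-C6 would change before H6-O3 along the path stays open: the calculation does not settle it. The forecast that the path would run in one stage holds: along the path the bonds change in one stage.

Now look again at H6 between O3 and C6: at 43% of the stretch of the path in which the bonds change, the electronic energy at B3LYP-D3(BJ)/def2-SVP in the gas phase is 29.5 kcal/mol above the minimum at the reactant end of the path, with H6-O3 at 1.24 Å (bond order 0.42), H6-C6 at 1.37 Å (0.44). From the point at 43% of that stretch the energy has 17.8 kcal/mol yet to fall to the minimum at the product end of the path. The step has a reaction energy of 11.7 kcal/mol between the minima at the two ends of the path, in electronic energy at B3LYP-D3(BJ)/def2-SVP in the gas phase.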